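Can you walk me through which bonds change in this step, `COC(=O)[c:9]1[n:3][n:11][cH:6][n:8][n:10]1.Br[C:4]#[CH:7]>>COC(=O)[C@:9]12[N:3]=[N:11][C@H:6]([N:8]=[N:10]1)[C:4](Br)=[CH:7]2`?

The step drawn here, read from left to right, is a Diels-Alder reaction of an azine with an alkyne.

Two bonds have to be made, C9-C7 and C6-C4, and the drawing breaks none. One molecule is a tetrazine, a six-membered ring of four nitrogens and two carbons, in which C9 and C6 stand opposite each other with the nitrogen pairs N3-N11 and N10-N8 between them. C9 carries a methyl ester group and C6 carries a hydrogen. The other molecule is bromoethyne: C4 carries the bromine, C7 carries the hydrogen, and a triple bond joins the two carbons. In the product, C7-C4 is a double bond. N3-N11 rises to a double bond, and N10-N8 rises to a double bond as well. C9-N3, C9-N10, N11-C6 and N8-C6 each drop to a single bond. C9 and C6 are now the bridgeheads of a bicyclic skeleton, joined by three bridges of two atoms each.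

The barriers told here are electronic energies, all at B3LYP-D3(BJ)/def2-SVP; a solvent model enters by single points alone, on the geometries optimised in the gas phase; the zero of every barrier is the separated molecules. From a conductor-like polarizable continuum model of acetonitrile to the SMD (solvation model based on density) continuum model of acetonitrile this step's barrier goes from 16.1 kcal/mol to 18.2 kcal/mol; that makes a shift of +2.1 kcal/mol. Among the steps counted for the class, 182 in all, this change of model moves the barrier by +1.8 kcal/mol in the median; +1.3 kcal/mol to +2.3 kcal/mol covers eight of ten steps; this step belongs to those counted and lies within that span. If a further step of this class is in question, add 1.8 kcal/mol to the value in the conductor-like model of acetonitrile, and the result estimates that step's barrier in the SMD model of acetonitrile; the margin that goes with the estimate is 0.5 kcal/mol (so far does the span reach from its median); the margin tells how well the one model's barrier can stand in for the other's, nothing on either model's accuracy. Worked through for this step, 16.1 kcal/mol plus 1.8 kcal/mol equals 17.9 kcal/mol; computed in the SMD model of acetonitrile, the barrier is 18.2 kcal/mol, a distance of 0.3 kcal/mol, inside the margin; had nothing been added, 2.1 kcal/mol would lie between the two.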